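`C[Si](C)(C)O[C:2]1=[CH:9][C:3](=O)[C@@H:8]1C>>C[Si](C)(C)O/[C:2](=[CH:8]/C)[CH:9]=[C:3]=O`

`C[C@@H:8]1[C:3](=O)[CH:9]=[C:2]1c1c(F)c(F)c(F)c(F)c1F>>C/[CH:8]=[C:2](/c1c(F)c(F)c(F)c(F)c1F)[CH:9]=[C:3]=O`

One class holds both reactions shown: taken from left to right as drawn, either one is an electrocyclic ring opening of a cyclobutenone to a vinylketene.

One change separates the two structures: the group on C2 is trimethylsiloxy in the trimethylsiloxy member and pentafluorophenyl in the pentafluorophenyl member. The trimethylsiloxy group is attached to C2 through its oxygen, the pentafluorophenyl group through a ring carbon.

On the left-hand side each member is a cyclobutenone, a four-membered carbon ring holding a ketone and one ring double bond. Going round that ring: C2 is double-bonded to C9, C9 is joined to the carbonyl carbon C3, C3 to C8, and C8 back to C2, with a methyl group on C8.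

On the right-hand side each member is an open-chain vinylketene. Reading along the chain: the methyl-bearing C8, then C2, then C9, then C3 with its oxygen as the ketene end.

The bonds, for both members alike: C3-C8 breaks, so the ring is gone. C3-C9 rises to a double bond, C2-C8 rises to a double bond, and C9-C2 drops to a single bond.

The changed group stands directly on C2 on each side, and C2 is itself an atom whose bonds change, as an end of both C2-C8 and C9-C2. C8 and C9 are the group's next neighbours on both sides. C3 is bonded to C2 on neither side.

The reaction energies compared are electronic ones, from the single level B3LYP-D3(BJ)/def2-SVP; a reaction energy is, for both members, the difference between the reactant and the product, each at its lowest located minimum, left-hand side subtracted from right-hand side; lower means more negative or less positive, and a lower member is named only where the two differ by more than 1.0 kcal/mol; structures are not part of the comparison: reactants and products are the gas-phase ones in both media.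

In the gas phase, 2.0 kcal/mol is computed as the reaction energy of the trimethylsiloxy member, 0.5 kcal/mol as that of the pentafluorophenyl member, so that the pentafluorophenyl member lies 1.5 kcal/mol lower.

In a conductor-like polarizable continuum model of acetonitrile the reaction energy of the trimethylsiloxy member is 5.3 kcal/mol and that of the pentafluorophenyl member 2.0 kcal/mol; the two differ by 3.3 kcal/mol, with the pentafluorophenyl member the lower.

The difference, the pentafluorophenyl member's reaction energy less the trimethylsiloxy member's, is what a formal exchange would cost or give: the pentafluorophenyl member's reaction forwards together with the trimethylsiloxy member's backwards.

From the gas phase to the conductor-like model of acetonitrile, +3.3 kcal/mol is the shift of the trimethylsiloxy member's reaction energy and +1.5 kcal/mol that of the pentafluorophenyl member's: the difference goes from -1.5 kcal/mol to -3.3 kcal/mol, a change of 1.8 kcal/mol.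

For this class the count runs over 275 pairs, which draw on 256 reactions: the median sizes are 1.8 kcal/mol for the shift of a reaction energy and 0.5 kcal/mol for the change of a difference; in eight pairs out of ten the change stays at 1.0 kcal/mol or less; a lower member can be named in the gas phase in 198 pairs: in the conductor-like model of acetonitrile the same member is lower in 184, the other in none, and the call is too close in 14; this pair was itself counted.

Looking ahead to the next pair of this class, the difference in the conductor-like model of acetonitrile can be put equal to the one in the gas phase, a rule that is off by 1.0 kcal/mol or less eight times out of ten; the lower member stays the lower in 184 of 198 pairs that can be ranked; one reaction energy alone shifts by 1.8 kcal/mol in the median, at least double the 0.5 kcal/mol of a difference; agreement between the two settings is counted; the accuracy of the continuum model is a separate matter.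

The rule, applied to this pair, misses by 1.8 kcal/mol, outside the 1.0 kcal/mol allowed; and the pentafluorophenyl member keeps the lower reaction energy from the gas phase to the conductor-like model of acetonitrile.

How often such an estimate holds was counted on some computed cases of the class; for further cases it may hold less often.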